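Start with what you can read off the drawing, before any number. Here is the 2-furyl member: `Br[c:1]1o[cH:8][cH:7][cH:2]1.c1coc(C[CH:4]=[O:9])c1>>Br[C@@:1]12O[C@@H:8]([CH:7]=[CH:2]1)[C@@H:4](Cc1ccco1)[O:9]2`. In the ring `Br[c:1]1[cH:2][cH:7][cH:8]o1`, C1 carries the bromine and the ring oxygen, and C8 is the other carbon beside that oxygen. In the aldehyde, C4 is the carbonyl carbon and O9 its oxygen. Two bonds form, C8-C4 and C1-O9. C4-O9 drops to a single bond, and C7-C2 rises to a double bond.

What sits on the reacting atoms? C4 carries a hydrogen and a methylene, and that methylene is the same in both members. The change stands one atom further off: on the methylene sits either the 2-furyl group or, in `O=CCC(F)F`, the difluoromethyl group. No reacting atom carries the changed group itself.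

What would you expect from the structures alone? The forecaster reasoned that the filled orbital of the furan should push into the empty orbital of the carbonyl. It argued that a more electrophilic C4 should mean a lower barrier. The difluoromethyl group was thought to pull density from the carbonyl through the methylene. The 2-furyl group was thought to do little for the carbonyl. The forecaster concluded that the difluoromethyl member would have the lower barrier, and it guessed a figure for the gap.

What follows is electronic energy at ωB97M-V/def2-TZVP on geometries from B3LYP-D3(BJ)/def2-SVP in the gas phase, with each barrier counted from the separated molecules, wherever nothing else is named. Which member sits where? The blind forecast that the difluoromethyl member would have the lower barrier does not hold: the barrier in electronic energy above the separated molecules at ωB97M-V/def2-TZVP//B3LYP-D3(BJ)/def2-SVP in the gas phase for the 2-furyl member, 22.1 kcal/mol, is lower than that for the difluoromethyl member, 24.0 kcal/mol. On the size of the gap, the blind forecast of 1.3 kcal/mol for the gap by which the difluoromethyl member would lie below the other, both barriers taken in electronic energy above the separated molecules at ωB97M-V/def2-TZVP//B3LYP-D3(BJ)/def2-SVP in the gas phase, came out 3.2 kcal/mol too large. In the calculation, going from one member to the other, the barrier in electronic energy above the separated molecules at ωB97M-V/def2-TZVP//B3LYP-D3(BJ)/def2-SVP in the gas phase of the difluoromethyl member lies 1.9 kcal/mol above that of the 2-furyl member.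

Now open each transition state. In each member the reacting atoms form a ring of six atoms, endo. The changed group stands one carbon away from C4. The bond to ask about next is C8-C4, and then C1-O9. By bond order is meant the Wiberg bond order in the IAO basis, at B3LYP-D3(BJ)/def2-SVP. How far has each bond come? At the transition state of the 2-furyl member, C8-C4 is further along than C1-O9, and C8-C4 is further along than C1-O9 at the transition state of the difluoromethyl member. What do you see when you lay the two structures side by side? The two members are about the same in the C8-C4 distance, the C1-O9 distance, the mean share of their change in bond order that the two forming bonds have made and the synchronicity, all at the transition state.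

Where does the saddle point stand on the path? The transition state is central in both members. And where does the step end? In the calculation, the reaction energy in electronic energy between the separate, relaxed molecules of the two sides at ωB97M-V/def2-TZVP//B3LYP-D3(BJ)/def2-SVP in the gas phase for the 2-furyl member, -2.8 kcal/mol, and that for the difluoromethyl member, -2.1 kcal/mol, are about the same.

Last, turn to the level that supplied the geometries. There the calculation gives a barrier for the 2-furyl member of 20.4 kcal/mol in electronic energy above the separated molecules at B3LYP-D3(BJ)/def2-SVP in the gas phase. Beside it stands a barrier for the difluoromethyl member of 21.4 kcal/mol in electronic energy above the separated molecules at B3LYP-D3(BJ)/def2-SVP in the gas phase.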